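Student: Here is the step I am looking at, `n1c2-c(c(Sc3c(ncn3C)[N+:9](=O)[O-:7])[nH]cn2)nc1[O-].Fc1ccc(cc1)[CH2:2][Br:8]>>c1[nH]c(Sc2c(ncn2C)[N+:9](=O)[O:7][CH2:2]c2ccc(cc2)F)c2-c(nc([O-])n2)n1.[Br-:8]`; how do I work through it?

Tutor: Begin with the bonds. O7-C2 forms and C2-Br8 breaks. O7 is the formally negative oxygen of the nitro group around N9, and C2 is the methylene carbon that carries Br8 and the fluorinated benzene ring. N9 stands on a five-membered ring, and the ring carbon beside it bears the sulfur bridge. A second formally negative oxygen sits on the fused ring system of the substrate, and the drawn change leaves it untouched. As drawn, the step is an SN2 attack on an alkyl halide by an anion. In the product, O7 is bonded to both N9 and C2, and the bromine stands alone as bromide.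

That leaves four questions. How long are the two bonds at the transition state? How much bond order does each carry there? Which partner gives electrons? How large is the barrier?

Look at the carbon-bromine bond in the reactant: the fluorobenzyl bromide has a C2-Br8 separation of 1.97 Å in the path's first minimum. The saddle point shows O7-C2 at 1.66 Å and C2-Br8 at 3.05 Å in the transition state. The product has O7-C2 at 1.54 Å at the product end.

What do those distances mean for the bonding? Here, GFN2-xTB gave both the charges and the Wiberg bond orders. The transition state carries an O7-C2 bond order of 0.71 at the transition state and a C2-Br8 bond order of 0.07, and beside them stands an N9-O7 bond order of 1.09.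

Now, which way does charge go between the partners? The substrate has given up charge at the transition state, and the fluorobenzyl bromide has taken up charge at the transition state.

That brings us to the energies. For these, energies are gas-phase free energy (low modes treated after Grimme, at 298 K and 1 atm), counted from the separate molecules, unless noted. The neural network potential OrbMol v2 supplied the coordinates and energies. This step has a barrier that comes to 45.4 kcal/mol. And where does the step finish? The computation shows a reaction energy that comes to 55.6 kcal/mol between the isolated, relaxed molecules of the two sides. The barrier rests on one starting conformer. The potential approximates ωB97M-V with def2-TZVPD.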